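In `CC(=O)[N-:1][N+:5](C)=[CH2:8]` the acetyl group sits on N1, which carries the formal negative charge. Its neighbour N5 carries the formal positive charge, bears a methyl group and is double-bonded to C8, a methylene end with two hydrogens. In `C[C:3](C#N)=[CH2:9]` the double bond runs between C3 and C9. C3 bears a methyl group and a cyano group and has no hydrogen, while C9 is a plain methylene end. Each molecule offers two reacting ends, and two pairings are open. In the carbon at carbon pairing, C8-C3 and N1-C9 are the new bonds: `CC(=O)[N-:1][N+:5](C)=[CH2:8].C[C:3](C#N)=[CH2:9]>>CC(=O)[N:1]1[N:5](C)[CH2:8][C@@:3](C)(C#N)[CH2:9]1`. There C3 ends up between two ring methylene groups. In the carbon at nitrogen pairing, C8-C9 and N1-C3 are the new bonds: `CC(=O)[N-:1][N+:5](C)=[CH2:8].C[C:3](C#N)=[CH2:9]>>CC(=O)[N:1]1[N:5](C)[CH2:8][CH2:9][C@:3]1(C)C#N`. There C3 is bonded directly to the nitrogen that bears the acetyl group. In both pairings C8-N5 drops to a single bond, and C3-C9 drops to a single bond. Both products hold a ring of five atoms with two adjacent nitrogens. Each pairing can go by an endo or an exo transition state, which gives four paths from the same two molecules: the endo substituted carbon at carbon path, the exo substituted carbon at carbon path, the endo substituted carbon at nitrogen path and the exo substituted carbon at nitrogen path.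

From the structures one would expect the cyano group to pull electron density toward itself. The forecaster reasoned that C9 would then be the electrophilic position of the alkene. It mistakenly thought that the highest occupied orbital of the azomethine imine would be concentrated on C8, though in such a dipole that orbital is largest on the end nitrogen, here N1. From that mistaken premise it expected the matched pairing to be C8-C9 with N1 attacking C3. The forecaster reasoned that a forming bond to nitrogen would be longer at the transition state and that the methyl and cyano groups on C3 would matter less there. Having placed the highest occupied orbital on C8, it expected the pairing of C8 with C3 to suffer an orbital mismatch and to lie clearly higher. Within the carbon at nitrogen pair the forecaster judged that endo should lie slightly below exo; within the carbon at carbon pair it judged that exo should lie below endo.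

Barriers are counted from the separated molecules; unless something else is named they are given in electronic energy, in the gas phase, at ωB97M-V/def2-TZVP//B3LYP-D3(BJ)/def2-SVP. The blind forecast that the barriers would rise in the order the endo substituted carbon at nitrogen path, the exo substituted carbon at nitrogen path, the exo substituted carbon at carbon path and the endo substituted carbon at carbon path does not hold: in rising order of the barrier in electronic energy above the separated molecules at ωB97M-V/def2-TZVP//B3LYP-D3(BJ)/def2-SVP in the gas phase: the endo substituted carbon at carbon path, 8.7 kcal/mol, and the endo substituted carbon at nitrogen path, 9.3 kcal/mol, about the same; the exo substituted carbon at carbon path, 10.7 kcal/mol; the exo substituted carbon at nitrogen path, 11.9 kcal/mol. The barrier in electronic energy above the separated molecules at ωB97M-V/def2-TZVP//B3LYP-D3(BJ)/def2-SVP in the gas phase of the endo substituted carbon at nitrogen path and that of the endo substituted carbon at carbon path lie 0.6 kcal/mol apart, which counts as about the same. The endo substituted carbon at carbon path and the endo substituted carbon at nitrogen path lie too close to name a winner.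

The charges are IAO charges and the bond orders are of Wiberg's kind, in the IAO basis, at B3LYP-D3(BJ)/def2-SVP. Each path has two new bonds to follow. The transition state is early in all four paths. For the pairing of C8 with C3, C8-C3 has covered 27% of the way to its product bond order at the transition state of the endo substituted carbon at carbon path, and N1-C9 has covered 37% of the way to its product bond order. With the exo shape, C8-C3 has covered 28% of the way to its product bond order at the transition state of the exo substituted carbon at carbon path, and N1-C9 has covered 38% of the way to its product bond order. With the other pairing and the endo shape, C8-C9 has covered 48% of the way to its product bond order at the transition state of the endo substituted carbon at nitrogen path, and N1-C3 has covered 16% of the way to its product bond order. At the transition state of the endo substituted carbon at nitrogen path, N1-C3 is less advanced than C8-C9. With the exo shape of that pairing, C8-C9 has covered 39% of the way to its product bond order at the transition state of the exo substituted carbon at nitrogen path, and N1-C3 has covered 21% of the way to its product bond order. At the transition state of the exo substituted carbon at nitrogen path, N1-C3 is less advanced than C8-C9.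

The nitrogen that bears the acetyl group comes next, and its charge puts the two pairings side by side: in rising order of the charge on N1 at the transition state: the endo substituted carbon at nitrogen path, -0.32 e, and the exo substituted carbon at nitrogen path, -0.32 e, about the same; the endo substituted carbon at carbon path, -0.28 e, and the exo substituted carbon at carbon path, -0.27 e, about the same. Does the charge on N1 go along with the barrier here?

Among the four paths, in two of the three pairs that differ in both, the lower barrier in electronic energy above the separated molecules at ωB97M-V/def2-TZVP//B3LYP-D3(BJ)/def2-SVP in the gas phase goes with the less negative charge on N1 at the transition state, in the other one with the more negative: the two do not go one way together; in two further pairs the barrier differs though that charge does not.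

Now the two products. In rising order of the reaction energy in electronic energy between the separate, relaxed molecules of the two sides at ωB97M-V/def2-TZVP//B3LYP-D3(BJ)/def2-SVP in the gas phase: the endo substituted carbon at carbon path, -46.9 kcal/mol, and the exo substituted carbon at carbon path, -46.9 kcal/mol, about the same; the endo substituted carbon at nitrogen path, -45.3 kcal/mol, and the exo substituted carbon at nitrogen path, -45.3 kcal/mol, about the same. Does the reaction energy go along with the barrier here?

Among the four paths, in two of the three pairs that differ in both, the lower barrier in electronic energy above the separated molecules at ωB97M-V/def2-TZVP//B3LYP-D3(BJ)/def2-SVP in the gas phase goes with the lower reaction energy between the separate, relaxed molecules of the two sides, in the other one with the higher: the two do not go one way together; in two further pairs the barrier differs though the reaction energy does not.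

Four further barriers come from the method used for the geometries. One is a barrier on the endo substituted carbon at carbon path of 3.3 kcal/mol in electronic energy above the separated molecules at B3LYP-D3(BJ)/def2-SVP in the gas phase. Another is a barrier on the exo substituted carbon at carbon path of 5.2 kcal/mol in electronic energy above the separated molecules at B3LYP-D3(BJ)/def2-SVP in the gas phase. A third is a barrier on the endo substituted carbon at nitrogen path of 1.8 kcal/mol in electronic energy above the separated molecules at B3LYP-D3(BJ)/def2-SVP in the gas phase. The fourth is a barrier on the exo substituted carbon at nitrogen path of 4.7 kcal/mol in electronic energy above the separated molecules at B3LYP-D3(BJ)/def2-SVP in the gas phase.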